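`C=[C:5]1C[CH:6]=[C:3](O)[N:8]1N`

The ring nitrogen N8 carries an amino group and sits between C3, which bears a hydroxyl group, and C5, which bears an exocyclic methylene group, in this reaction: `C=[C:5]1C[CH:6]=[C:3](O)[N:8]1N>>C=[C:5]1C[CH:6]1/[C:3](O)=[N:8]/N`. The steps of one class all share one pattern of changing bonds between the same elements; in this step a carbon-carbon bond forms, a carbon-nitrogen bond breaks, a carbon-nitrogen single bond becomes a double bond and a carbon-carbon double bond becomes a single bond; the members are steps that start from one molecule, taken from two public data sets and computed anew. The sorting looks at the changing bonds and at which of them share an atom, at nothing beyond in the molecule; the members hold up to 10 non-hydrogen atoms. The starting molecule is a five-membered ring made of N8, C3, C6, a ring methylene carbon and C5. Each carbon neighbour of N8 has a double bond: C5 to its exocyclic methylene group and C3 to C6, and C6 bears one hydrogen. The ring methylene carbon links C6 to C5. In the step, N8-C5 breaks, which opens that ring at the nitrogen, and C5-C6 forms. N8-C3 rises to a double bond and C3-C6 drops to a single bond. At the saddle point the reacting atoms C5, C6, C3 and N8 form a ring of four atoms. What is new in the product is a three-membered ring of C5, C6 and the ring methylene carbon. C5 now has carbon neighbours alone. C6 now bears an open chain, in which C3 holds the hydroxyl group and a double bond to N8, and N8 holds the amino group. Both barriers count from the minimum at the reactant end of the path, at B3LYP-D3(BJ)/def2-SVP in the gas phase, with geometries and harmonic frequencies of that level; in this class one molecule passes through the saddle point. Zero-point energy is what a molecule's vibrations keep at absolute zero; a barrier takes in its change from starting point to saddle point. For this step the calculation gives 76.5 kcal/mol in electronic energy and 73.5 kcal/mol with zero-point energy: its correction is -3.0 kcal/mol. 194 of this class's steps give a median correction of -2.3 kcal/mol; their middle four fifths span -3.1 kcal/mol to -1.6 kcal/mol; the step told here lies inside that range. For a further step of the class: its electronic barrier less 2.3 kcal/mol, margin 0.8 kcal/mol: enough in at least four of five counted steps. Checked on this step itself: 74.2 kcal/mol from the rule, 73.5 kcal/mol from the calculation, a distance of 0.7 kcal/mol, inside the margin.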